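The forecaster thought of bending when it met this drawing: `[CH:1]#[C:4][C@@]1(c2cc(Cl)ccc2NC(=O)O1)CCC.[N:5](=[N+:6]=[N-:8])Cc1ccc(cc1)F>>c1(F)ccc(C[n:5]2[cH:1][c:4]([n:8][n:6]2)[C@@]2(c3cc(ccc3NC(=O)O2)Cl)CCC)cc1`. The forecaster was given the structures, the bonds that change, the method and what was asked, but no number.

As drawn, the step is a cycloaddition of an azide to a terminal alkyne that gives the 1,4-triazole.

Which atoms are involved? C1 is the terminal alkyne carbon and carries the hydrogen. C4 is bonded to the ring carbon that also bears the propyl chain. N5 bears the fluorobenzyl group, and N8 is the terminal azide nitrogen. C1-N5 and C4-N8 are the new bonds. The product holds a new five-membered ring.

What should the barrier be made of? The forecaster reasoned that both new bonds would form in one step. It thought that the cost would come from distorting two stiff linear units and would come from no bond breaking.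

What might the substituents add? The forecaster argued that the oxygen on the quaternary carbon should lower the alkyne's acceptor orbital and should reduce the barrier slightly. It expected only a small penalty from the quaternary centre, because the unsubstituted N8 would approach C4. The forecaster reasoned that the two partners would gain contact with each other at the saddle point. It concluded that this should bring the electronic barrier down.

Which forming bond should be the shorter? The forecaster thought that the substituted nitrogen N5 would form its bond more readily. It expected C1-N5 to be the shorter bond, because N5 would meet the open terminal carbon C1. It expected C4-N8 to be the longer bond, because C4 would be the harder carbon to reach.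

How high is the barrier? The zero is the isolated molecules, in gas-phase electronic energy. The source of both geometries and energies is OrbMol v2, which is a neural network potential. The potential imitates ωB97M-V/def2-TZVPD. A small network taught on like steps at the potential's target DFT level corrected both geometries and energies. The drawing as a whole carries an energy change of -80.4 kcal/mol between the separate, relaxed molecules of both sides. The step itself has a 16.1 kcal/mol barrier. The blind forecast of 17.0 kcal/mol for the barrier lies 0.9 kcal/mol over the calculated value. One initial conformer stands behind the barrier.

What do the bonds look like at the saddle point? GFN2-xTB yielded the Wiberg bond orders and the charges. The two new bonds show a bond order of 0.26 for C1-N5 at the saddle and a bond order of 0.23 for C4-N8. The alkyne and azide units show a bond order of 2.61 for C1-C4, a bond order of 1.47 for N5-N6 and a bond order of 2.11 for N6-N8.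

And the lengths? The new ring in the product has a C1-N5 length of 1.35 Å in the path's last minimum and C4-N8 at 1.36 Å in the path's last minimum. The computed saddle point shows a C1-N5 distance of 2.12 Å. The forecast of 2.12 Å for C1-N5 is exactly the calculated value. Its other new bond appears with C4-N8 of length 2.23 Å in the transition state. The guess of 2.25 Å for C4-N8 is 0.02 Å longer than the calculated value.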